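`COC(OC)[C@:6]12[CH:3]=[CH:7][C@H:11]([CH:10]=[CH:4]1)[CH2:8][CH2:1]2`

In the bicyclic reactant, the bridgehead carbon C6 bears a dimethoxymethyl group and no hydrogen, and the acetal carbon of that group holds two methoxy groups and one hydrogen, while the other bridgehead, C11, bears one hydrogen: `COC(OC)[C@:6]12[CH:3]=[CH:7][C@H:11]([CH:10]=[CH:4]1)[CH2:8][CH2:1]2>>COC(OC)[c:6]1[cH:3][cH:7][cH:11][cH:10][cH:4]1.[CH2:8]=[CH2:1]`. As drawn, from left to right, this step is a retro-Diels-Alder loss of an alkene from a bicyclooctadiene to an arene. Three two-carbon bridges link C6 and C11 in `COC(OC)[C@:6]12[CH:3]=[CH:7][C@H:11]([CH:10]=[CH:4]1)[CH2:8][CH2:1]2`: C3-C7 and C10-C4 are drawn as double bonds, and C8-C1 is drawn as a single bond, with two hydrogens on each of its carbons. The product side holds two separate molecules: `COC(OC)[c:6]1[cH:3][cH:7][cH:11][cH:10][cH:4]1`, a benzene ring with the dimethoxymethyl group on C6, and ethene, `[CH2:8]=[CH2:1]`, made up of C8 and C1. Two bonds break, C6-C1 and C11-C8, and no bond forms between atoms that stand apart in the reactant. C8-C1 rises to a double bond. C6-C3, C6-C4, C7-C11 and C11-C10 gain double-bond character in the benzene ring. C3-C7 and C10-C4 become bonds of that same ring. One set of geometries, optimised at B3LYP-D3(BJ)/def2-SVP, serves both levels; the energies are electronic, in the gas phase; a reaction energy is the difference between the separate, relaxed molecules of the two sides. From B3LYP/def2-SVP to B3LYP-D3(BJ)/def2-SVP this step's reaction energy goes from -12.3 kcal/mol to -3.6 kcal/mol: the reaction energy shifts by +8.7 kcal/mol. Among the 149 steps counted for this class, the shift has a median of +8.0 kcal/mol, eight of ten from +7.2 kcal/mol to +9.4 kcal/mol; this step is among those counted and lies inside that span. Given a further step of the class, add 8.0 kcal/mol to the value at B3LYP/def2-SVP, and the result estimates that step's reaction energy at B3LYP-D3(BJ)/def2-SVP, usually to within 1.4 kcal/mol, as far as that span reaches from the median; the margin tells how well the one level can stand in for the other in this class, not how accurate either is. Applied to this step, the rule turns -12.3 kcal/mol into -4.3 kcal/mol (plus 8.0 kcal/mol), where B3LYP-D3(BJ)/def2-SVP gives -3.6 kcal/mol, a gap of 0.7 kcal/mol, inside the margin.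

How often such an estimate holds was counted on some computed cases of the class; for further cases it may hold less often.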